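Look at this step with me: `C[C:5]1(C)[CH:1]=[CH:9][CH:6]=[CH:4][S:2]1>>C[C:5](C)=[CH:1]/[CH:9]=[CH:6]\[CH:4]=[S:2]`. What sits on the reacting atoms? C5 is the saturated ring carbon, and it carries two methyl groups. S2 is bonded to it on one side and C1 on the other. Each of C1, C9, C6 and C4 carries one hydrogen, and the ring as drawn has six atoms.

Now read across the arrow. What has to happen to the bonds? S2-C5 breaks. C5-C1 rises to a double bond, C9-C6 rises to a double bond, and S2-C4 rises to a double bond. Meanwhile C1-C9 drops to a single bond, and C6-C4 drops to a single bond. One bond breaks and none forms, and the two methyl groups stay on C5.

As drawn, from left to right, this step is a six-electron ring opening of a 2H-thiopyran, in which the bond from sulfur to the saturated ring carbon breaks, to an open-chain thiocarbonyl compound with a cis middle double bond.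

Where does the geometry come from? The saddle point and the minima on both sides were optimised at B3LYP-D3(BJ)/def2-SVP, and each other level you meet in this case is a single point on those geometries. Here are your questions. How high is this barrier at each level? How far does the number differ from one level to another, and in which direction? Keep those open while we fix the ground rules. What follows is electronic energy at B3LYP-D3(BJ)/def2-SVP in the gas phase wherever nothing else is named, with each barrier counted from the reactant at its lowest located minimum.

Take the shifts one level at a time. Going from B3LYP-D3(BJ)/def2-SVP to M06-2X/6-31G(d)//B3LYP-D3(BJ)/def2-SVP, in electronic energy in the gas phase, raises the barrier, counted from the reactant at its lowest located minimum, by 6.1 kcal/mol. Next in line, going from B3LYP-D3(BJ)/def2-SVP to PBE0-D3(BJ)/def2-SVP//B3LYP-D3(BJ)/def2-SVP, in electronic energy in the gas phase, raises the barrier, counted from the reactant at its lowest located minimum, by 4.2 kcal/mol. And for the third level, going from B3LYP-D3(BJ)/def2-SVP to ωB97M-V/def2-TZVP//B3LYP-D3(BJ)/def2-SVP, in electronic energy in the gas phase, raises the barrier, counted from the reactant at its lowest located minimum, by 8.3 kcal/mol.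

What, then, are the barriers themselves? The barrier in electronic energy above the reactant at its lowest located minimum in the gas phase, always with the saddle point and the minima on both sides as optimised at B3LYP-D3(BJ)/def2-SVP, comes to 22.6 kcal/mol at B3LYP-D3(BJ)/def2-SVP, 28.7 kcal/mol at M06-2X/6-31G(d), 26.8 kcal/mol at PBE0-D3(BJ)/def2-SVP and 30.9 kcal/mol at ωB97M-V/def2-TZVP.

Now turn to the two ends of the path, the ring on the left and the open chain on the right. What separates them? The calculation starts you off with a 10.9 kcal/mol reaction energy in electronic energy between the separate, relaxed molecules of the two sides at B3LYP-D3(BJ)/def2-SVP in the gas phase. Beside it stands a 14.5 kcal/mol reaction energy in electronic energy between the separate, relaxed molecules of the two sides at M06-2X/6-31G(d)//B3LYP-D3(BJ)/def2-SVP in the gas phase. Then comes a 15.7 kcal/mol reaction energy in electronic energy between the separate, relaxed molecules of the two sides at PBE0-D3(BJ)/def2-SVP//B3LYP-D3(BJ)/def2-SVP in the gas phase. The fourth entry for this step is a 17.2 kcal/mol reaction energy in electronic energy between the separate, relaxed molecules of the two sides at ωB97M-V/def2-TZVP//B3LYP-D3(BJ)/def2-SVP in the gas phase.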